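`C[C:2]1=[C:8](c2cccc([N+](=O)[O-])c2)[CH2:1][O:9][S@:3](=O)[CH2:4]1>>C[C:2]([C:8](c1cccc([N+](=O)[O-])c1)=[CH2:1])=[CH2:4].O=[S:3]=[O:9]`

`COC(=O)[C:8]1=[C:2](C)[CH2:4][S@@:3](=O)[O:9][CH2:1]1>>COC(=O)[C:8]([C:2](C)=[CH2:4])=[CH2:1].O=[S:3]=[O:9]`

The two reactions drawn here belong to one class: read from left to right, each is a retro-hetero-Diels-Alder loss of sulfur dioxide from a sultine to a diene.

Same in both, so noted once: the reactant is a six-membered ring, running C1, O9, S3, C4, C2, C8 and back to C1, with a double bond between C2 and C8. C1 and C4 are methylene carbons. O9 links C1 to S3, S3 also carries a second oxygen outside the ring by a double bond, and C2 carries a methyl group.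

Bond changes, also common to both members: C4-S3 breaks and C1-O9 breaks, which opens the ring at two places. No bond forms between atoms that were apart. C4-C2 rises to a double bond, C8-C1 rises to a double bond, and C2-C8 drops to a single bond. O9-S3 rises to a double bond.

The one thing changed is the group on C8. In the 3-nitrophenyl member, C8 is bonded to a carbon of a benzene ring, and the nitro group stands meta to that carbon, further off from the reacting atoms. In the methoxycarbonyl member, C8 is bonded to the carbonyl carbon of a methyl ester. Either way the group sits directly on a reacting atom: C8 is next to C1, where C1-O9 breaks, and neither broken bond touches C8 itself.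

Products: sulfur dioxide, made of S3, O9 and the second oxygen, plus an open diene running C4, C2, C8, C1, with methylene ends at C4 and C1, the methyl group on C2 and the member's own group on C8.

Electronic energy and the gas phase apply to every barrier here; either member's barrier starts from the reactant at its lowest located minimum; a gap is called only where it is larger than 1.0 kcal/mol; the geometries come from B3LYP-D3(BJ)/def2-SVP for both levels.

The 3-nitrophenyl member comes to a barrier of 19.7 kcal/mol at B3LYP/def2-SVP, the methoxycarbonyl member to one of 18.5 kcal/mol: the two lie 1.2 kcal/mol apart, and the methoxycarbonyl member has the lower barrier.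

At B3LYP-D3(BJ)/def2-SVP the calculation gives 17.6 kcal/mol for the 3-nitrophenyl member and 17.4 kcal/mol for the methoxycarbonyl member, a gap of 0.2 kcal/mol: too close to call.

The change from B3LYP/def2-SVP to B3LYP-D3(BJ)/def2-SVP moves the 3-nitrophenyl member's barrier by -2.1 kcal/mol and the methoxycarbonyl member's by -1.1 kcal/mol; taken as the methoxycarbonyl member's barrier less the 3-nitrophenyl member's, the gap is -1.2 kcal/mol at B3LYP/def2-SVP and -0.2 kcal/mol at B3LYP-D3(BJ)/def2-SVP, a move of 1.0 kcal/mol.

Taking the counted pairs of the class together, 289 pairs of 249 reactions, 0.5 kcal/mol is the median size of a barrier's move and 0.2 kcal/mol that of a gap's; eight of ten gaps move by 0.7 kcal/mol or less; where the gap is called at B3LYP/def2-SVP, in 155 pairs, the order holds at B3LYP-D3(BJ)/def2-SVP in 135, turns in none and is too close to call in 20; this pair is one of those counted.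

As for a further pair of this class, the gap at B3LYP/def2-SVP stands for the gap at B3LYP-D3(BJ)/def2-SVP, give or take 0.7 kcal/mol in eight cases of ten; against a gap's 0.2 kcal/mol, a barrier's own median move is 0.5 kcal/mol: twice as much or more; these numbers are on the change of level alone, not on how true either level is.

For this pair the gap's move is 1.0 kcal/mol: beyond the 0.7 kcal/mol that covers eight cases of ten; and the order that is called at B3LYP/def2-SVP cannot be called at B3LYP-D3(BJ)/def2-SVP.

How often such an estimate holds was counted on some computed cases of the class; for further cases it may hold less often.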